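`[Pd+:4]<-1<-2([c:5]3sc(/C=C4/C(=O)NC(S4)=O)cc3)(<-[CH:3](C(OC)=O)=[CH2:1]2)<-[P:2](C)(C)c2c([P:6]1(C)C)cccc2`

I start with what does not change. The chelate stays on Pd4, with P2 and P6 both held and the benzene ring still linking them. The methyl ester stays on C3. The thiophene ring keeps its sulfur and, on its far carbon, the thiazolidinedione ring tied on through a carbon-carbon double bond.

Now the step itself. `[Pd+:4]<-1<-2([c:5]3sc(/C=C4/C(=O)NC(S4)=O)cc3)(<-[CH:3](C(OC)=O)=[CH2:1]2)<-[P:2](C)(C)c2c([P:6]1(C)C)cccc2>>[Pd+:4]<-12<-3(<-[P:6](C)(c4ccccc4[P:2]3(C)C)C)<-[cH]3[c:5]1(sc(c3)/C=C1/C(NC(=O)S1)=O)[CH2:1][C@H:3]2C(OC)=O`

What happens here is an insertion of an alkene into a bond between cationic palladium and an aryl carbon. The ligands of Pd4 at the start include bis(dimethylphosphino)benzene. Beside the chelate, I read C5 of the thiophene ring on Pd4, and the alkene C3-C1 held side-on, with C1 as its methylene end. In the drawing C5-C1 forms while Pd4-C1 breaks and Pd4-C5 loosens. OrbMol v2 (a neural network potential) gave the geometries and energies. On Pd4, C5 lies opposite P6 at the start and C3 opposite P2 at the end, and no rearranged form was examined. The earlier and later steps of the cycle were not calculated. At the start the alkene already lies in the plane of the other ligands, and the cost of turning it from an upright form is not counted.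

The forecaster was given the structures, the type of step, the method and a remark on the start, but no number. The forecaster allowed little for turning the alkene and put the cost mainly in C5 moving toward C1, through a cyclic arrangement with Pd4 and C3. It reasoned that aryl groups migrate readily, because their pi system can begin to overlap the alkene while C5 stays on palladium. The thienyl ring seemed fairly electron-rich at C5, though the acceptor on its far side took away a little of that drive. The cationic metal and the electron-poor alkene led it to attack at unsubstituted C1, with palladium ending on C3 beside the ester, where the carbon-metal bond gains stability. The compact chelate seemed to offer little hindrance, and the strong phosphorus donor facing the aryl carbon seemed to weaken that bond at the start, which suggested a moderate barrier. It judged the step clearly downhill, with a new carbon-carbon sigma bond set against the lost alkene pi bond and the lost alkene hold, and with some recovery from ring contact at the vacant site. It placed the saddle point early to middling, with the metal-aryl bond only a little stretched, because the ring remained attached through its pi system.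

Now I read the calculation. C5-C1 measures 2.06 Å in the transition state, against 2.67 Å before the step and 1.52 Å after the step. The guess for C5-C1 in the transition structure, 2.00 Å, turned out 0.06 Å too short. Pd4-C5 is 2.06 Å before the step and 2.11 Å at the saddle point. For Pd4-C5 at the saddle point the guess, 2.11 Å, equals what was computed. Pd4-C1 passes from 2.36 Å through 2.41 Å at the transition state to 2.73 Å. C3-C1 comes to 1.41 Å at the transition state, against 1.36 Å before the step and 1.53 Å after the step. Pd4-C3 is 2.16 Å at the transition state and 2.09 Å after the step. I check the chelate next. Pd4-P6 moves from 2.36 Å before the step to 2.29 Å at the saddle point and to 2.24 Å after the step. Pd4-P2 is 2.26 Å before the step, 2.28 Å in the transition structure and 2.34 Å after the step. The angle P6-Pd4-P2 is 84° before the step, 85° at the saddle point and 86° after the step. The ring that moved stays on Pd4 at the end, side-on through C5 and its neighbour.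

Then the energies. OrbMol v2 approximates ωB97M-V/def2-TZVPD, and a small network trained at that level on like steps corrected its electronic energies. The complex is a cation with one charge, computed without a counterion. Barriers count from the first minimum, in gas-phase electronic energy. The path begins with a climb of 7.7 kcal/mol to the saddle point. The barrier rests on a single starting conformer. On the barrier the forecaster named 14.0 kcal/mol, which is 6.3 kcal/mol too high. Counted from the start, the final form is 20.7 kcal/mol lower. For the end minus the start the guess stood at -19.0 kcal/mol, 1.7 kcal/mol too high.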